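What does it take to run `[CH:5]#[CH:2].C[B:9](Cl)[Cl:1]>>C[B:9](Cl)/[CH:5]=[CH:2]\[Cl:1]`, and how high is its barrier? Two bonds have to form, C5-B9 and C2-Cl1, and B9-Cl1 has to break. The step drawn here, read from left to right, is a haloboration of an alkyne, boron and the halogen adding to one side over four centres. The alkyne here is ethyne, `[CH:5]#[CH:2]`: C5 and C2 share a triple bond, and each of these carbons carries one hydrogen. The boron partner is dichloro(methyl)borane, `C[B:9](Cl)[Cl:1]`: B9 has three neighbours, a methyl group and two chlorine atoms, and Cl1 is one of those chlorines. C5-C2 drops to a double bond. In the product, `C[B:9](Cl)/[CH:5]=[CH:2]\[Cl:1]`, C5 bears the boron and one hydrogen, C2 bears Cl1 and one hydrogen, and the boron and Cl1 stand cis across that double bond. B9 has three neighbours here too: a methyl group, one chlorine and C5.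

Barriers from the separated molecules, in electronic energy, in the gas phase, on geometries optimised at B3LYP-D3(BJ)/def2-SVP. From B3LYP-D3(BJ)/def2-SVP to ωB97M-V/def2-TZVP this step's barrier goes from 16.7 kcal/mol to 20.0 kcal/mol: by +3.3 kcal/mol. Its class, 53 steps computed alike, has a median of +4.2 kcal/mol for that change, with eight of ten from +2.6 kcal/mol to +4.9 kcal/mol: this step lies inside that span. Take the barrier at B3LYP-D3(BJ)/def2-SVP of a next step computed alike and add the median of its class; the barrier at ωB97M-V/def2-TZVP should lie within 1.6 kcal/mol of that: of the steps counted, eight of ten or more bear that out. This step's own barriers, 16.7 kcal/mol at B3LYP-D3(BJ)/def2-SVP and 20.0 kcal/mol at ωB97M-V/def2-TZVP, differ by 3.3 kcal/mol; once the median is added the distance is 0.9 kcal/mol (the sum: 20.9 kcal/mol): within the allowance. This step is one of the 53 steps counted.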